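Start with what the drawing gives you: `O=[S@:4](c1ccccc1F)[O:3][CH2:7][C:1](Cl)=[CH2:6]>>O=[S:4](c1ccccc1F)([CH2:6][C:1](Cl)=[CH2:7])=[O:3]`. Take the left side atom by atom. S4 carries three groups: a doubly bonded oxygen, a fluorophenyl ring and O3. O3 links sulfur to the methylene carbon C7. C7 sits on C1, the carbon that holds the chlorine, and C1 is doubly bonded to the methylene end C6.

As drawn, from left to right, this step is a [2,3] rearrangement of an allyl sulfinate to an allyl sulfone.

What has to change? C6-S4 forms and C7-O3 breaks. Look at the right side and you also see that C1-C7 rises to a double bond, C6-C1 drops to a single bond and O3-S4 rises to a double bond. Sulfur ends up bonded to the carbon at the far end of the allyl unit, and the chlorine stays on C1 throughout. At the transition state, the reacting atoms form a ring of five atoms.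

That leaves you with several open questions. Does the path pass through an intermediate? Which of the two bonds moves first? Where does the transition state lie between the two ends? And how high is the barrier?

Take the intermediate. The path has a single stage.

Now the geometry. The breaking bond starts with C7-O3 measuring 1.42 Å at the reactant end of the path, and the new bond ends with C6-S4 measuring 1.84 Å at the product end of the path. Between these two ends, the saddle point has C6-S4 at 2.49 Å and C7-O3 at 2.05 Å at the transition state.

How far has each bond come? Bond orders are Wiberg bond orders in the IAO basis and charges are IAO charges, at B3LYP-D3(BJ)/def2-SVP. The optimised structure has a bond order of 0.24 for C6-S4 at the transition state, alongside a bond order of 0.37 for C7-O3. C6-S4 has made 33% of its change in bond order, and C7-O3 has made 62% of its change in bond order. C7-O3 is further along than C6-S4 at the transition state.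

And the sequence along the path? Along the path C7-O3 changes before C6-S4. For the pair as a whole, the two forming and breaking bonds have made 47% of their change in bond order on average at the transition state, and the calculation assigns a synchronicity of 0.69 at the transition state. So where does the structure lie? The saddle point is central.

What happens to the charges on the two atoms that stay bonded to each other in the ring? Oxygen goes from O3 with a charge of -0.56 e at the reactant end of the path to O3 with a charge of -0.73 e at the transition state. Sulfur goes from S4 with a charge of 1.25 e at the reactant end of the path to S4 with a charge of 1.47 e at the transition state.

Now you can turn to the energy. Here the level is ωB97M-V/def2-TZVP//B3LYP-D3(BJ)/def2-SVP in the gas phase, energies are told in electronic energy and a barrier is measured from the minimum at the reactant end of the path, save where something else is named. How high is the climb? The calculation gives a barrier of 37.4 kcal/mol above the minimum at the reactant end of the path, in electronic energy at ωB97M-V/def2-TZVP//B3LYP-D3(BJ)/def2-SVP in the gas phase.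

And where does the step end? It ends with a reaction energy of -9.3 kcal/mol between the minima at the two ends of the path, in electronic energy at ωB97M-V/def2-TZVP//B3LYP-D3(BJ)/def2-SVP in the gas phase.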